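Notes to self on a hydrogen shift with one group swapped. Start from the drawing. The 3-furyl member is `C=C/[CH:7]=[CH:4]\[CH:3]=[CH:9]/[CH2:8]c1ccoc1>>C=C[CH2:7]/[CH:4]=[CH:3]\[CH:9]=[CH:8]\c1ccoc1`. The isobutyl member is `C=C/[CH:7]=[CH:4]\[CH:3]=[CH:9]/[CH2:8]CC(C)C>>C=C[CH2:7]/[CH:4]=[CH:3]\[CH:9]=[CH:8]\CC(C)C`. Both chains read the same way. A vinyl group sits on C7, C7 is double-bonded to C4, C4 joins C3, C3 is double-bonded to C9, and C9 joins C8. C8 is the saturated carbon, it carries H8, and it carries the group that varies: a 3-furyl ring in one member, an isobutyl chain in the other. The varied group therefore sits directly on an atom that loses a bond, while C7 keeps its vinyl group in both members.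

H8-C8 breaks and H8-C7 forms in the same step. C8-C9 rises to a double bond, C3-C4 rises to a double bond, C9-C3 drops to a single bond and C4-C7 drops to a single bond. In the product C8 is a doubly bonded carbon with the varied group still on it, and C7 is a saturated carbon holding the former H8.

The forecaster pictured C8 flattening in the transition state with the hydrogen shared between C8 and C7. A furan ring on C8 should then overlap with the orbital developing there and spread charge over the ring. The forecaster reasoned that the product would put the furan ring in conjugation with the double bonds. A transition state carrying part of that conjugation should be lowered accordingly. The isobutyl chain was thought to offer only weak donation and no help to the cyclic array. The forecaster thought the delocalization into the ring would be partial. The forecaster expected the 3-furyl member to have the lower barrier, and it expected the gap to be moderate.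

Energies now. Unless something else is named, an energy here is an electronic energy at ωB97M-V/def2-TZVP on geometries from B3LYP-D3(BJ)/def2-SVP in the gas phase and a barrier is counted from the reactant at its lowest located minimum. The blind forecast that the 3-furyl member would have the lower barrier holds: the barrier in electronic energy above the reactant at its lowest located minimum at ωB97M-V/def2-TZVP//B3LYP-D3(BJ)/def2-SVP in the gas phase for the 3-furyl member, 39.6 kcal/mol, is lower than that for the isobutyl member, 41.9 kcal/mol. On the size of the gap, the blind forecast of 2.5 kcal/mol for the gap by which the 3-furyl member would lie below the other, both barriers taken in electronic energy above the reactant at its lowest located minimum at ωB97M-V/def2-TZVP//B3LYP-D3(BJ)/def2-SVP in the gas phase, came out 0.2 kcal/mol too large, which counts as a hit. In the calculation, the barrier in electronic energy above the reactant at its lowest located minimum at ωB97M-V/def2-TZVP//B3LYP-D3(BJ)/def2-SVP in the gas phase of the isobutyl member lies 2.3 kcal/mol above that of the 3-furyl member.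

Next, the two transition states. The group sits on C8. The bond to ask about next is H8-C8, then H8-C7, then the charges on H8, C8 and C7. By bond order is meant the Wiberg bond order in the IAO basis, by charge the IAO charge, at B3LYP-D3(BJ)/def2-SVP. The two members are about the same in the mean share of their change in bond order that the two forming and breaking bonds have made, the charge on H8, the charge on C8, the charge on C7 and the synchronicity, all at the transition state. Along the path, the transition state is central in both members.

Then the end of the step, with the double bond at C8 in place. Computed from end to end, the reaction energy in electronic energy between the reactant and the product, each at its lowest located minimum at ωB97M-V/def2-TZVP//B3LYP-D3(BJ)/def2-SVP in the gas phase for the isobutyl member, 2.4 kcal/mol, is higher than that for the 3-furyl member, -0.3 kcal/mol.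

Last, the pair of barriers from the geometry optimisation: the barrier in electronic energy above the reactant at its lowest located minimum at B3LYP-D3(BJ)/def2-SVP in the gas phase for the 3-furyl member, 36.4 kcal/mol, is lower than that for the isobutyl member, 39.8 kcal/mol.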